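`O=c1o[cH:1][c:5](C(F)(F)F)[cH:9][cH:6]1.CS[C:3]#[CH:7]`

C6-C3 and C1-C7 are the two bonds to look for in this reaction: `O=c1o[cH:1][c:5](C(F)(F)F)[cH:9][cH:6]1.CS[C:3]#[CH:7]>>CS[C:3]1=[CH:7][C@@H:1]2OC(=O)[C@H:6]1[CH:9]=[C:5]2C(F)(F)F`.

The step drawn here, read from left to right, is a Diels-Alder reaction of a 2-pyrone with an alkyne.

What stands on the left? One molecule is the pyrone `O=c1ccc(C(F)(F)F)co1`, a six-membered ring of five carbons and one oxygen, with a carbonyl group on the carbon beside that oxygen. The other is the terminal alkyne `[CH:7]#[C:3]SC`, its carbons C3 and C7 joined by a triple bond.

What sits at the reacting atoms? C1 is the ring carbon bound to the ring oxygen, and it carries a hydrogen. C6 is the ring carbon bound to the carbonyl carbon, and it carries a hydrogen as well. C3 bears a methylthio group and C7 a hydrogen. The trifluoromethyl group stands on C5, the ring neighbour of C1.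

What stands on the right? A single bicyclic lactone, `CS[C:3]1=[CH:7][C@@H:1]2OC(=O)[C@H:6]1[CH:9]=[C:5]2C(F)(F)F`. C6-C3 is a new bond, and C1-C7 is a new bond, which ties the two alkyne carbons across the former pyrone ring. C1 and C6 are the bridgeheads of the product, and each is drawn as a defined stereocentre.

Which bonds change their drawn order? The drawing has no bond that breaks. C3-C7 is a double bond on the right. With the pyrone drawn with double bonds at C5-C1 and C6-C9, C5-C1 drops to a single bond, C6-C9 drops to a single bond, and C9-C5 rises to a double bond.

Everything here is at B3LYP-D3(BJ)/def2-SVP in the gas phase, the geometries and harmonic frequencies too; throughout this class two molecules become one; the two reaction energies told here are taken between the separate, relaxed molecules of the two sides, as the product side's energy less the reactant side's.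

In electronic energy the reaction energy is -42.2 kcal/mol, with zero-point energy -37.7 kcal/mol: this step's correction comes to +4.5 kcal/mol.

The correction is a change in zero-point energy, the energy that every vibration keeps even at absolute zero: one molecule made from two has more vibrations than the two had together.

Taking every class together, over 22,029 computed steps in which two molecules become one, none larger than 28 non-hydrogen atoms, the corrections have their median at +4.5 kcal/mol; +3.4 kcal/mol to +5.6 kcal/mol holds four in five; for a step whose class is not counted, that gives: electronic reaction energy plus 4.5 kcal/mol, margin 1.1 kcal/mol. That count is mostly of cycloadditions, though, and a whole class of any kind can lie outside its margin.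

For the 389 steps counted in this class alone the correction has a median of +4.1 kcal/mol and spans +3.7 kcal/mol to +4.6 kcal/mol in four cases of five; the step told here stands inside that range.

The finer rule puts the reaction energy with zero-point energy of a further step of the class at its electronic reaction energy plus 4.1 kcal/mol, margin 0.5 kcal/mol (how far that range reaches from its median); both margins are on the correction between the two kinds of energy, neither on the level's own error.

On this step the rule by the count of molecules gives -37.7 kcal/mol, which is the computed value to the tenth.

Worked with the class's median, -42.2 kcal/mol plus 4.1 kcal/mol comes to -38.1 kcal/mol, 0.4 kcal/mol from the computed -37.7 kcal/mol, inside the class's margin of 0.5 kcal/mol; on this step the rule by the count of molecules is the closer of the two.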